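Bonds to make in `C/[C:3](C1OCCO1)=[S+:4]\[O-:6].O=C[CH:7]=[CH2:9]>>C[C@@:3]1(C2OCCO2)[S:4][O:6][C@H:7](C=O)[CH2:9]1`: C3-C9 and O6-C7, and no bond is drawn as breaking outright. The step drawn here, read from left to right, is a 1,3-dipolar cycloaddition of a sulfine (a thiocarbonyl oxide) to an alkene. This sulfine has two forms, and this step starts from the one with the larger group on carbon across from the oxygen; its barrier and reaction energy count from that form alone.

C3-S4 drops to a single bond, and C9-C7 drops to a single bond. In the sulfine, C3 carries a methyl group and a dioxolane ring, attached through the ring carbon between its two oxygens. S4 has a formal positive charge, and O6 has a formal negative charge. In the alkene partner, C9 is the methylene end with two hydrogens, and C7 carries one hydrogen and the formyl group. The new bonds pair C3 with the methylene end and O6 with the formyl-bearing carbon. The product has a new five-membered ring of C3, S4, O6, C7 and C9, and the formal charges are gone. C3 now bears the methyl group, the dioxolane ring, S4 and C9, while C7 bears the formyl group, one hydrogen, O6 and C9.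

In this class two molecules meet at the saddle point; its barriers here are measured from the separated molecules, at B3LYP-D3(BJ)/def2-SVP, gas phase, on that level's own geometries and harmonic frequencies. No vibration is ever at rest; what all of them keep at absolute zero is the zero-point energy, and its change enters the barrier. This step's barrier: 10.1 kcal/mol in electronic energy, 11.5 kcal/mol with zero-point energy; the correction is +1.4 kcal/mol. Counted over 491 of the class's steps, the correction has a median of +1.5 kcal/mol; the middle four fifths reach from +1.3 kcal/mol to +1.8 kcal/mol; the step told here lies inside that range. With only the electronic barrier of a further step in hand: add 1.5 kcal/mol, keep 0.3 kcal/mol as margin; at least four of five counted steps lay inside. Applied here the rule yields 11.6 kcal/mol, the calculation 11.5 kcal/mol; that leaves 0.1 kcal/mol, which is inside the margin. Oxidised sulfur needs a larger basis than def2-SVP. With the geometries unchanged, a better level, ωB97M-V/def2-TZVP, gives this step an electronic barrier of 21.6 kcal/mol.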